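What changes in this ring closure when the methoxy group on the alkyne gives way to a trifluoromethyl group?

Start with the drawing of the methoxy member: `CC[C:4]#[N+:6][CH2-:1].CO[C:8]#[C:5]C>>CC[C:4]1=[N:6][CH2:1][C:5](C)=[C:8]1OC`. One molecule, `[CH2-:1][N+:6]#[C:4]CC`, carries an ethyl group on C4, and N6 joins C4 to the methylene end C1. The other, `C[C:5]#[C:8]OC`, is an alkyne: C8 bears the methoxy group and C5 bears a methyl group. Two bonds form, C4-C8 and C1-C5, and a ring closes through C4, N6, C1, C5 and C8.

In the other member one thing differs: `C[C:5]#[C:8]C(F)(F)F` has a trifluoromethyl group on C8 in place of the methoxy group. Everything else stays as drawn. The changed group sits directly on C8, an atom that gains a bond, and C5, which gains the other bond, is its neighbour across the triple bond.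

Here it helps to hear what a forecaster expected from the structures alone. The forecaster pictured the first molecule as an electron-rich dipole with C1 as its nucleophilic end. It reasoned that such a dipole would want an electron-poor alkyne. The forecaster argued that the trifluoromethyl group would pull down the alkyne's accepting orbital and would make C5 the natural site for attack by C1. It thought that the methoxy oxygen would push its lone pair into the triple bond and pile electron density onto C5. It concluded that the trifluoromethyl member should have the lower barrier and guessed the size of the gap.

Unless the sentence names something else, read every energy as electronic energy at ωB97M-V/def2-TZVP on geometries from B3LYP-D3(BJ)/def2-SVP in the gas phase and every barrier as measured from the separated molecules. The blind forecast that the trifluoromethyl member would have the lower barrier holds: the barrier in electronic energy above the separated molecules at ωB97M-V/def2-TZVP//B3LYP-D3(BJ)/def2-SVP in the gas phase for the trifluoromethyl member, 3.0 kcal/mol, is lower than that for the methoxy member, 9.2 kcal/mol. On the size, the blind forecast of 7.0 kcal/mol for the gap by which the trifluoromethyl member would lie below the other, both barriers taken in electronic energy above the separated molecules at ωB97M-V/def2-TZVP//B3LYP-D3(BJ)/def2-SVP in the gas phase, came out 0.8 kcal/mol too large, which counts as a hit. From one member to the other, the barrier in electronic energy above the separated molecules at ωB97M-V/def2-TZVP//B3LYP-D3(BJ)/def2-SVP in the gas phase of the methoxy member lies 6.2 kcal/mol above that of the trifluoromethyl member. For comparison, the barrier in electronic energy above the separated molecules at B3LYP-D3(BJ)/def2-SVP in the gas phase for the trifluoromethyl member, -0.2 kcal/mol, is lower than that for the methoxy member, 6.5 kcal/mol.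

Now look inside each transition state. By bond order is meant the Wiberg bond order in the IAO basis, by charge the IAO charge, at B3LYP-D3(BJ)/def2-SVP. The transition state is early in both members. Ask about C4-C8 at the carbon with the changed group, then about C1-C5 at its neighbour, and add the charges on the other two reacting carbons, C4 and C1. The two members are about the same in the share of its change in bond order that C4-C8 has made, the share of its change in bond order that C1-C5 has made, the charge on C4 and the charge on C1, all at the transition state. Inside the trifluoromethyl member, C1-C5 and C4-C8 are about equally far along at the transition state of the trifluoromethyl member.

Now the products. Both steps end in a five-membered ring, `CCC1=NCC(C)=C1OC` for the methoxy member and `CCC1=NCC(C)=C1C(F)(F)F` for the trifluoromethyl member. Where the step ends, the reaction energy in electronic energy between the separate, relaxed molecules of the two sides at ωB97M-V/def2-TZVP//B3LYP-D3(BJ)/def2-SVP in the gas phase for the methoxy member, -103.2 kcal/mol, is lower than that for the trifluoromethyl member, -100.5 kcal/mol.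

That leaves the two alkyne carbons themselves. Take the carbon that bears the changed group: the charge on C8 at the transition state of the methoxy member, 0.09 e, is more positive than that at the transition state of the trifluoromethyl member, -0.15 e. Its neighbour across the triple bond comes next: the charge on C5 at the transition state of the methoxy member, -0.18 e, is more negative than that at the transition state of the trifluoromethyl member, -0.01 e.

Does the charge on C5 at the transition state go along with the barrier?

In this pair the lower barrier in electronic energy above the separated molecules at ωB97M-V/def2-TZVP//B3LYP-D3(BJ)/def2-SVP in the gas phase goes with the less negative charge on C5 at the transition state.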